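`c1cc([C:1]#[CH:6])co1.C[S:7][OH:3]`

I start from the labels. C6-H3 forms, C1-S7 forms, and O3-H3 breaks, all in `c1cc([C:1]#[CH:6])co1.C[S:7][OH:3]>>C[S@@:7]([C:1](c1ccoc1)=[CH2:6])=[O:3]`.

I take the molecules one at a time. The alkyne `[CH:6]#[C:1]c1ccoc1` carries a five-membered ring with one oxygen in it. C1 is the alkyne carbon joined to that ring. C6 is the terminal carbon. C6-C1 is drawn triple on the left and double on the right. The other molecule is `C[S:7][OH:3]`. S7 carries a methyl group and O3, and O3 carries H3.

On the right, S7 sits on C1, the former H3 sits on C6, and O3 stays on S7 with a double bond as drawn. So C1 takes the sulfur and C6 takes the hydrogen. C1 ends up carrying both the ring and the sulfur. C6 ends up as a methylene end.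

The step drawn here, read from left to right, is a syn addition of a sulfenic acid to an alkyne over five centres, giving the vinyl sulfoxide.

Three things are open: where the transition state lies, how high it stands, and how the bonds move against one another. I fix the terms now. Here the level is B3LYP-D3(BJ)/def2-SVP in the gas phase, energies are told in electronic energy and a barrier is measured from the complex of the two partners, save where something else is named. The charges are IAO charges and the bond orders are of Wiberg's kind, in the IAO basis.

Where does the transition state lie? The transition state is reached at 49% of the stretch of the path in which the bonds change. I commit to reading five atoms at that point: O3, H3, C6, C1 and S7. The point at 49% of the stretch of the path in which the bonds change has an electronic energy at B3LYP-D3(BJ)/def2-SVP in the gas phase of 15.6 kcal/mol above the complex of the two partners, with 1.44 Å for C6-H3 (bond order 0.38), 2.41 Å for C1-S7 (0.35), 1.17 Å for O3-H3 (0.51).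

How high is that climb? The calculation gives a barrier that comes to 15.6 kcal/mol in electronic energy above the complex of the two partners at B3LYP-D3(BJ)/def2-SVP in the gas phase. Beside it stands a barrier that comes to 19.4 kcal/mol in electronic energy above the complex of the two partners at ωB97M-V/def2-TZVP//B3LYP-D3(BJ)/def2-SVP in the gas phase.

How far have the bond changes come at the transition state? Judged by how far the bond changes have come at the transition state, 40% on average (under 40% early, over 60% late), the transition state is central; the per cent of the stretch says where it lies on the way, which is another measure.

Now the hydrogen. H3 is bonded to O3 on the left and to C6 on the right. Do O3-H3 and C6-H3 change one after the other, or as a pair? Along the path O3-H3 and C6-H3 change together. O3-H3 and C6-H3 are about equally far along at the transition state. The path runs in one stage.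

And the midpoint of each bond's change? C6-H3 reaches half of its change at 51% of the stretch of the path in which the bonds change, O3-H3 reaches half of its change at 51% of that stretch, and C1-S7 reaches half of its change at 53% of that stretch.

I go on along the path and read the five atoms again: O3, H3, C6, C1 and S7. The point at 75% of the stretch of the path in which the bonds change has an electronic energy at B3LYP-D3(BJ)/def2-SVP in the gas phase of 0.8 kcal/mol above the complex of the two partners, with 1.12 Å for C6-H3 (bond order 0.83), 2.23 Å for C1-S7 (0.62), 1.73 Å for O3-H3 (0.10).

The path goes on beyond the point at 75% of that stretch: the energy there is still 18.1 kcal/mol above the minimum at the product end of the path. The computed step has a reaction energy that comes to -17.3 kcal/mol in electronic energy between the minima at the two ends of the path at B3LYP-D3(BJ)/def2-SVP in the gas phase. A basis as small as def2-SVP describes oxidised sulfur poorly. This step's reaction energy is better taken from ωB97M-V/def2-TZVP, which on the same geometries gives -24.6 kcal/mol.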